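I look at the drawing before anything else: `CC(=O)O/[CH:3]=[CH:8]/[CH:7]=[CH2:6].C[C:1](c1ccccc1)=[S:2]>>CC(=O)O[C@H:3]1[CH:8]=[CH:7][CH2:6][C@:1](C)(c2ccccc2)[S:2]1`. C3 carries the acetoxy group through its oxygen and stands at one end of a chain of four carbons. C6 at the other end is a bare methylene. C1 carries a methyl group and a phenyl group, and S2 is double-bonded to it.

Now the bonds. Two bonds form: C6-C1 and C3-S2. C1-S2 drops to a single bond. C7-C8 rises to a double bond. C6-C7 and C8-C3 each drop to a single bond. S2 ends up between C3 and C1, so the product holds a ring of six atoms: S2, C3, C8, C7, C6 and C1. That settles the connectivity.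

The step drawn here, read from left to right, is a hetero-Diels-Alder reaction of a diene with a thiocarbonyl compound.

The saddle point is the exo one, with phenyl as the reference group, and its reacting atoms form a ring of six atoms. How high does it stand? What happens to that height on the same geometries at other levels? Where does the step end? I take these in turn.

One saddle point can carry several numbers for its barrier, all correct. I fix the setting, unless another is named: electronic energy, ωB97M-V/def2-TZVP//B3LYP-D3(BJ)/def2-SVP, the gas phase, with a barrier measured from the separated molecules.

The calculation puts the climb at a barrier of 12.2 kcal/mol in electronic energy above the separated molecules at ωB97M-V/def2-TZVP//B3LYP-D3(BJ)/def2-SVP in the gas phase.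

I keep the geometries and change the level. On the geometries optimised at B3LYP-D3(BJ)/def2-SVP, the saddle point's and those of the minima on both sides, the barrier in electronic energy above the separated molecules in the gas phase comes to 6.3 kcal/mol at B3LYP-D3(BJ)/def2-SVP, 6.9 kcal/mol at B3LYP-D3(BJ)/6-31G(d), 4.3 kcal/mol at PBE0-D3(BJ)/def2-SVP and 12.2 kcal/mol at ωB97M-V/def2-TZVP.

Next I compare each of two levels with the level of the geometries. Set against B3LYP-D3(BJ)/def2-SVP, B3LYP-D3(BJ)/6-31G(d)//B3LYP-D3(BJ)/def2-SVP moves the barrier, counted from the separated molecules, by 0.6 kcal/mol: the two values count as about the same; both barriers are in electronic energy in the gas phase. Set against B3LYP-D3(BJ)/def2-SVP, PBE0-D3(BJ)/def2-SVP//B3LYP-D3(BJ)/def2-SVP lowers the barrier, counted from the separated molecules, by 2.0 kcal/mol; both barriers are in electronic energy in the gas phase.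

That leaves the end of the path, with the new ring closed.

The calculation has a -24.2 kcal/mol reaction energy in electronic energy between the minima at the two ends of the path at B3LYP-D3(BJ)/def2-SVP in the gas phase.

The step ends at a -31.4 kcal/mol reaction energy in electronic energy between the minima at the two ends of the path at ωB97M-V/def2-TZVP//B3LYP-D3(BJ)/def2-SVP in the gas phase.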